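Which groups sit on the reacting atoms? They can be read straight off the reaction as drawn, `C/[N+:6]([CH2-:7])=[CH:9]/C#N.COC[CH:1]=[CH2:5]>>COC[C@@H:1]1[C@H:9](C#N)[N:6](C)[CH2:7][CH2:5]1`.

On the left stands a chain of three atoms, C7, N6 and C9. N6 is its centre: it carries a formal positive charge and a methyl group. C7 is a methylene end with a formal negative charge. C9 is joined to N6 by a double bond and carries one hydrogen and a cyano group.

The other reactant has a terminal double bond between C1 and C5. C5 is a methylene end with no substituent. C1 carries one hydrogen and a methoxymethyl group, and the ether oxygen of that group stands two bonds away from C1.

The step drawn here, read from left to right, is a 1,3-dipolar cycloaddition of an azomethine ylide to an alkene.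

Which bonds change? Two new carbon-carbon bonds join the partners. C9-C1 forms between the carbon with the cyano group and the carbon with the methoxymethyl group. C7-C5 forms between the two methylene ends. C1-C5 drops to a single bond, and so does N6-C9. C7-N6 is drawn as a single bond on both sides of the arrow. Every atom of both reactants reappears in the product, and no group leaves.

What does the product look like? It is a five-membered ring of four carbons and one nitrogen, running C1, C9, N6, C7, C5 and back to C1. Neither formal charge remains: N6 is a neutral ring nitrogen that keeps its methyl group. On one side of N6 stands C9 with its cyano group, and on the other stands the methylene C7. C1 is the ring neighbour of C9, so the two substituted ring carbons sit side by side, and both are drawn as stereocentres. C7 and C5 are neighbouring methylene members of the ring.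

What shape does the transition state take? On the path followed here it is exo.

How far a bond has come means the share that it has made of its change in Wiberg bond order between the path's two ends; energies are electronic, at B3LYP-D3(BJ)/def2-SVP, in the gas phase, counted from the complex of the two partners. The step has a barrier of 5.1 kcal/mol and a reaction energy of -47.5 kcal/mol. At the saddle point C9-C1 measures 2.53 Å (bond order 0.23) and C7-C5 measures 2.33 Å (bond order 0.31).

On the mean the two forming bonds have come 27% of their way at the saddle point; the 258 steps of its class computed alike show a median of 27%, eight of ten between 20% and 30%: this step lies inside that span. Up to a reaction energy of -43.0 kcal/mol, their median, these steps make up the more downhill half, with saddle points at a median of 26%; the other half at 27%: within a point of each other: in this class the two halves do not part; this step is of the more downhill half. Its class beside two others computed alike, in the order of their median reaction energies; each gives that median and the median of how far the bonds have come at the saddle points: this step's own class, 258 steps: -43.0 kcal/mol, 27%; 614 steps of the kind a hetero-Diels-Alder reaction of a diene with a heterodienophile: -15.4 kcal/mol, 43%; 49 steps of the kind a loss of carbon monoxide from a pyrrole-2,3-dione to an imidoylketene: +39.7 kcal/mol, 75%. Within 7 points of the median of this step's class: there lie eight of ten or more of its steps, and so much a next step of the class has to allow for. For steps of this kind the more reliable ωB97M-V/def2-TZVP puts the reaction energy about 9 kcal/mol lower than B3LYP-D3(BJ)/def2-SVP does, which would make it about -56 kcal/mol for this step. At ωB97M-V/def2-TZVP the median reaction energy for this step's class would be about -52 kcal/mol in place of -43.0 kcal/mol. At ωB97M-V/def2-TZVP the median reaction energy for the loss of carbon monoxide from a pyrrole-2,3-dione to an imidoylketene would be about +31 kcal/mol in place of +39.7 kcal/mol.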